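`O=[N+:5]([O-])[C@H:2](c1ccncc1)[C:9](=[O:8])[O-:4]`

We have one reaction on the board this morning, and we can take our time with it. One bond has to break, C9-C2, and the drawing makes no new bond between atoms that stand apart: `O=[N+:5]([O-])[C@H:2](c1ccncc1)[C:9](=[O:8])[O-:4]>>[O:8]=[C:9]=[O:4].[O-][N+:5]([O-])=[CH:2]c1ccncc1`. The step drawn here, read from left to right, is a loss of carbon dioxide from a nitroacetate anion.

Let us read the left side atom by atom. C2 carries one hydrogen, a six-membered ring with one nitrogen in it, N5 of the nitro group, and C9 of the carboxylate group. C9 holds two oxygens, O8 drawn double and O4 drawn single with a formal negative charge. N5 bears a formal positive charge, and one oxygen on N5 carries a formal negative charge.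

Now the right side. C9 stands with O8 and O4 as carbon dioxide, `[O:8]=[C:9]=[O:4]`, and C2 keeps its hydrogen and its ring in `[O-][N+:5]([O-])=[CH:2]c1ccncc1`, where it is drawn double to N5. In the same step O4-C9 rises to a double bond, C2-N5 rises to a double bond, and the double bond from N5 to oxygen drops to a single bond. O8-C9 is drawn double on both sides of the arrow. The formal negative charge on O4 is gone on the right side, and both oxygens on N5 carry one there. C2 is the atom that stays with the ring and with N5; C9 is the atom that leaves with O8 and O4.

Now our terms: unless the sentence names something else, read every energy as electronic energy at B3LYP-D3(BJ)/ma-def2-SVP (with p functions on hydrogen) in a conductor-like polarizable continuum model of water and every barrier as measured from the minimum at the reactant end of the path; the geometries were optimised in that medium too. For the bonds, bond orders are Wiberg bond orders in the IAO basis.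

We walk along the path from the reactant end, and our marker stays on C9 and C2, the pair that has to part. Once 4% of the stretch of the path in which the bonds change lies behind, the electronic energy at B3LYP-D3(BJ)/ma-def2-SVP (with p functions on hydrogen) in a conductor-like polarizable continuum model of water has come to 2.2 kcal/mol above the minimum at the reactant end of the path; C9-C2 measures 1.62 Å (bond order 0.80).

Where on the way does C9-C2 reach the middle of its change? C9-C2 has made half of its change by 48% of the stretch of the path in which the bonds change.

And where does the transition state lie? The transition state lies at 57% of that stretch.

How high does that saddle point stand? The calculation finds a barrier that comes to 9.2 kcal/mol in electronic energy above the minimum at the reactant end of the path at B3LYP-D3(BJ)/ma-def2-SVP (with p functions on hydrogen) in a conductor-like polarizable continuum model of water. Beside it stands a barrier that comes to 13.3 kcal/mol in electronic energy above the minimum at the reactant end of the path at ωB97M-V/def2-TZVP//B3LYP-D3(BJ)/ma-def2-SVP (with p functions on hydrogen) in a conductor-like polarizable continuum model of water.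

How far has the bond change come at that saddle point? Judged by how far the bond change has come at the transition state, 62% (under 40% early, over 60% late), the transition state is late; the per cent of the stretch says where it lies on the way, which is another measure. The path has a single stage.

We turn back to C9 and C2 once more, now at a point beyond the saddle. Once 72% of the stretch of the path in which the bonds change lies behind, the electronic energy at B3LYP-D3(BJ)/ma-def2-SVP (with p functions on hydrogen) in a conductor-like polarizable continuum model of water has come to 8.2 kcal/mol above the minimum at the reactant end of the path; C9-C2 measures 2.27 Å (bond order 0.18). The point at 72% of that stretch is not the path's end: its energy stands 7.9 kcal/mol above the minimum at the product end of the path. The calculation puts the whole step at a reaction energy of 0.3 kcal/mol in electronic energy between the minima at the two ends of the path at B3LYP-D3(BJ)/ma-def2-SVP (with p functions on hydrogen) in a conductor-like polarizable continuum model of water.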